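`CO[c:7]1o[cH:2][cH:4][cH:9]1.COC(=O)[CH:6]=[O:8]`

On seeing the two structures, the forecaster thought of a cycloaddition in which the five-membered ring lends its two outer carbons and the aldehyde group lends its carbon-oxygen double bond. That much can be read from the drawing: C7-C6 forms, C2-O8 forms, and the ring oxygen ends up as a bridge in the bicyclic product. To fix the names, partner A is `CO[c:7]1[cH:9][cH:4][cH:2]o1`, which bears C2, C4, C7 and C9, and partner B is `COC(=O)[CH:6]=[O:8]`, which bears C6 and O8.

What did the forecaster need to know next? How evenly the two new bonds would share the work. The forecaster reasoned that the methoxy group and the ring oxygen should make the ring a giver of electrons. It reasoned that the ester group should make the aldehyde carbon the hungry end, and that the carbonyl oxygen would be a poor partner for closing the ring. The carbon-carbon contact was therefore expected to be tight at the saddle point, and the carbon-oxygen contact was expected to be distinctly longer. The forecaster argued that positive charge would gather on the ring carbon that has only the ring oxygen beside it, so that the barrier should be neither very small nor very large. With bonds still long and only one of them expected to be substantially made, the forecaster concluded that the transition state would be early.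

Which quantity has to be checked at the start? The geometry of the saddle point, where the reacting atoms form a ring of six atoms in the exo arrangement, with the ester carbonyl group s-cis to the reacting C6-O8 double bond. For the carbon-carbon contact the optimised structure has C7-C6 measuring 2.05 Å at the transition state. The forecast of 2.05 Å for C7-C6 is exactly the calculated value and counts as a hit. And the other contact? The same structure shows C2-O8 measuring 1.84 Å. On this distance, the forecast of 2.50 Å for C2-O8 is 0.66 Å longer than the calculated value.

A length alone says nothing about how much of a bond is there, and for that a bond order is needed. A word on definitions: the charges are IAO charges and the bond orders are of Wiberg's kind, in the IAO basis, at B3LYP-D3(BJ)/def2-SVP. By that count, the bond order of C7-C6 at the transition state, 0.46, and that of C2-O8, 0.48, are about the same. How much of each bond's way is that? C7-C6 has made 52% of its change in bond order at the transition state, and C2-O8 has made 53% of its change in bond order. The calculation condenses this into a synchronicity of 0.99 at the transition state. The rest of the six-atom ring can be asked about as well: the calculation finds C9-C4 with a bond order of 1.64 at the transition state and C6-O8 with a bond order of 1.31.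

Where, then, does the saddle point stand between the two ends of the path? On average the two forming bonds stand at 53% of their change in bond order. As to position, the blind forecast that the transition state would be early does not hold: this is a central transition state.

Does charge move between the molecules? Partner A has given up 0.36 e of charge at the transition state. Which orbital pair lies closer in energy? The gap from the HOMO of partner B to the LUMO of partner A at B3LYP-D3(BJ)/def2-SVP, 8.1 eV, is larger than the gap from the HOMO of partner A to the LUMO of partner B at B3LYP-D3(BJ)/def2-SVP, 3.0 eV.

What remains is the height of the climb, and a convention must be set before any energy is named: energies are given in electronic energy at ωB97M-V/def2-TZVP//B3LYP-D3(BJ)/def2-SVP in the gas phase, unless something else is named, and a barrier is counted from the separated molecules. Across the whole step the two sides are separated by a reaction energy in electronic energy between the separate, relaxed molecules of the two sides at ωB97M-V/def2-TZVP//B3LYP-D3(BJ)/def2-SVP in the gas phase that comes to -5.2 kcal/mol. The saddle point itself comes with a barrier of 19.6 kcal/mol in electronic energy above the separated molecules at ωB97M-V/def2-TZVP//B3LYP-D3(BJ)/def2-SVP in the gas phase. Against that figure, the blind forecast of 18.0 kcal/mol for the barrier in electronic energy above the separated molecules at ωB97M-V/def2-TZVP//B3LYP-D3(BJ)/def2-SVP in the gas phase lies 1.6 kcal/mol under the calculated value and counts as a hit.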